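Question: follow the displacement `CC(C)(C)[S-:5].C[CH2:8][Br:6]>>CC(C)(C)[S:5][CH2:8]C.[Br-:6]` along its computed path and say where the transition state lies, how high the barrier is, and how far each of the two changing bonds has come at chosen points.

At the reactant end there are two separate species. The anion `CC(C)(C)[S-:5]` carries its formal negative charge on S5, and S5 is bonded to a single carbon, the quaternary centre that holds three methyl groups. The other partner, `C[CH2:8][Br:6]`, is a two-carbon chain in which the methylene carbon C8 bears Br6. In the products, `CC(C)(C)[S:5][CH2:8]C` and `[Br-:6]`, S5 is attached to C8 and Br6 has left with the negative charge. Reading the drawn structures against each other gives the whole list of changes. S5-C8 forms. C8-Br6 breaks. All other bonds are drawn the same on both sides, so the formal charge passes from sulfur to bromine and nothing else is rearranged.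

Three things are open. Does the path hold an intermediate, or is there a single climb? Where on the path does the transition state stand? How high is it?

Two conventions are needed for the answer. On the bonds, bond orders are Wiberg bond orders in the IAO basis and charges are IAO charges. On the energies, unless something else is named, an energy here is an electronic energy at B3LYP-D3(BJ)/ma-def2-SVP (with p functions on hydrogen) in a conductor-like polarizable continuum model of acetonitrile, and a barrier is counted from the complex of the two partners; the geometries were optimised in that medium too.

As to the shape of the path, the path runs in one stage.

Now to the way up, where the things to look at are the distance from sulfur to the methylene carbon and the state of the bond to bromine: 24% into the stretch of the path in which the bonds change, the electronic energy at B3LYP-D3(BJ)/ma-def2-SVP (with p functions on hydrogen) in a conductor-like polarizable continuum model of acetonitrile stands at 8.5 kcal/mol above the complex of the two partners; S5-C8 is 2.90 Å long (bond order 0.19), C8-Br6 is 2.29 Å long (0.68).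

What comes next is the top of the profile. By the calculation, the transition state comes at 35% of the stretch of the path in which the bonds change, and judged by how far the bond changes have come, the transition state is early. The saddle point stands for a 9.4 kcal/mol barrier in electronic energy above the complex of the two partners at B3LYP-D3(BJ)/ma-def2-SVP (with p functions on hydrogen) in a conductor-like polarizable continuum model of acetonitrile. A single-point energy on the same geometries yields a 14.2 kcal/mol barrier in electronic energy above the complex of the two partners at ωB97M-V/def2-TZVP//B3LYP-D3(BJ)/ma-def2-SVP (with p functions on hydrogen) in a conductor-like polarizable continuum model of acetonitrile.

How far along does each bond pass the middle of its own change? For the new bond, S5-C8 reaches half of its change at 50% of the stretch of the path in which the bonds change. For the old bond, C8-Br6 reaches half of its change at 39% of that stretch.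

What remains is the product end. There the matter to check is whether sulfur and carbon already stand at bonding distance, what is left between carbon and bromine, and where the energy lies relative to the starting complex: 97% into the stretch of the path in which the bonds change, the electronic energy at B3LYP-D3(BJ)/ma-def2-SVP (with p functions on hydrogen) in a conductor-like polarizable continuum model of acetonitrile stands at 16.5 kcal/mol below the complex of the two partners; S5-C8 is 2.11 Å long (bond order 0.91), C8-Br6 is 3.00 Å long (0.04).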